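The forecaster judged from `CC[CH:3]=[N+:4]=[N-:2].COC(=O)C[C:9](C)=[CH2:7]>>CC[C@@H:3]1[N:4]=[N:2][CH2:7][C@@:9]1(C)CC(=O)OC` that no conjugated acceptor would help the carbon-carbon double bond over its barrier.

What do the structures themselves show? The step drawn here, read from left to right, is a 1,3-dipolar cycloaddition of a diazo compound to an alkene. Partner A is `CC[CH:3]=[N+:4]=[N-:2]`, which bears N2, C3 and N4, and partner B is `[CH2:7]=[C:9](C)CC(=O)OC`, which bears C7 and C9. Two bonds form, C3-C9 and N2-C7, and they close a ring of five atoms: C3, N4, N2, C7 and C9. C3-N4 drops to a single bond. C9-C7 drops to a single bond. C3 carries an ethyl group and one hydrogen. C9 carries a methyl group and a methylene that bears the ester group, so it ends up with four carbon neighbours. C7 is the methylene end of the double bond.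

How high should the barrier be? The forecaster reasoned that the ethyl group on C3 would make that carbon slightly less willing to approach its partner. It argued that joining C3 to the fully substituted C9 would work against the preference of the carbon end for the less substituted end of the double bond. It concluded that the barrier should stand noticeably above that of a simple diazo compound adding to an unsubstituted alkene.

How should the forming bonds compare at the saddle point? The forecaster expected N2-C7 to be the shorter of the two and C3-C9 the longer. It reasoned that N2 should reach C7 first, since C7 should be the most nucleophilic end of the double bond and N2 the most electrophilic end of its partner.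

Where on the path should the saddle point stand? The forecaster judged that neither new bond should be close to its final length. It concluded that the transition state should be central.

What does the climb cost? For energies, the setting, unless another is named: electronic energy, ωB97X-D/def2-TZVP//B3LYP-D3(BJ)/def2-SVP, the gas phase, with a barrier measured from the separated molecules. The first look splits the climb by partner. The 18.6 kcal/mol of electronic energy to distort partner A, the 12.4 kcal/mol of electronic energy to distort partner B and the electronic interaction energy of -19.9 kcal/mol between them add up to the barrier of 11.1 kcal/mol in electronic energy above the separated molecules at B3LYP-D3(BJ)/def2-SVP in the gas phase. Several levels can then be set side by side. Keeping the structures of the saddle point and of the minima on both sides as B3LYP-D3(BJ)/def2-SVP gave them, the barrier in electronic energy above the separated molecules in the gas phase is 11.1 kcal/mol at B3LYP-D3(BJ)/def2-SVP, 19.9 kcal/mol at B3LYP/6-31G(d), 9.8 kcal/mol at B3LYP-D3(BJ)/6-31G(d), 12.4 kcal/mol at M06-2X/6-31G(d) and 17.8 kcal/mol at ωB97X-D/def2-TZVP. The blind forecast of 22.0 kcal/mol for the barrier in electronic energy above the separated molecules at ωB97X-D/def2-TZVP//B3LYP-D3(BJ)/def2-SVP in the gas phase was 4.2 kcal/mol too high.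

Where does the path end? The closed ring comes with a reaction energy of -37.1 kcal/mol between the separate, relaxed molecules of the two sides, in electronic energy at ωB97X-D/def2-TZVP//B3LYP-D3(BJ)/def2-SVP in the gas phase.

Does a continuum medium move the barrier? The barrier, counted from the separated molecules, rises by 1.1 kcal/mol on the way from the gas phase into the SMD (solvation model based on density) continuum model of acetonitrile, at B3LYP-D3(BJ)/def2-SVP, in electronic energy. The barrier, counted from the separated molecules, moves by 0.9 kcal/mol on the way from the gas phase into the SMD (solvation model based on density) continuum model of toluene, at B3LYP-D3(BJ)/def2-SVP, in electronic energy: the two values count as about the same.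

What do the forming bonds measure at the saddle point? The calculation locates it with a single imaginary frequency of 428i cm-1. The optimised structure has a C3-C9 distance of 2.30 Å at the transition state. The forecast of 2.45 Å for C3-C9 was 0.15 Å too long, which counts as a hit. The other new bond stands at an N2-C7 distance of 2.22 Å. The forecast of 2.20 Å for N2-C7 was 0.02 Å too short, which counts as a hit. The finished ring has a C3-C9 distance of 1.56 Å at the product end of the path and an N2-C7 distance of 1.48 Å.

How does the path run? The path runs in one stage. Within the imaginary mode, C3-C9 makes up 55% of the stretching of the two forming bonds in the imaginary mode, and N2-C7 makes up 45% of the stretching of the two forming bonds in the imaginary mode.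

How far have the bonds come at the saddle point? Here by bond order is meant the Wiberg bond order in the IAO basis, by charge the IAO charge, at B3LYP-D3(BJ)/def2-SVP. The structure there carries a C3-C9 bond order of 0.34 at the transition state and an N2-C7 bond order of 0.33. Along the path C3-C9 and N2-C7 change together, with a synchronicity of 0.97 at the transition state. The two forming bonds have made 34% of their change in bond order on average at the transition state. The blind forecast that the transition state would be central does not hold: the saddle point is early.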